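`CC[B:8](CC)[CH2:4]/[CH:7]=[CH:2]/C1CC1`

Two ethyl groups sit on boron B8 and a cyclopropyl ring sits on the alkene carbon C2 in the reaction as drawn, `CC[B:8](CC)[CH2:4]/[CH:7]=[CH:2]/C1CC1>>CC[B:8](CC)[C@H:2](C1CC1)[CH:7]=[CH2:4]`. B8 carries three carbon groups on each side of the arrow: the two ethyl groups and one other carbon, and that other carbon is what changes. In the reactant it is C4, a methylene group joined to C7. C7 bears one hydrogen and is double-bonded to C2, and C2 bears one hydrogen and the cyclopropyl ring. The double bond is drawn trans, with C4 and the ring on opposite sides of it.

As drawn, from left to right, this step is a 1,3-borotropic shift of an allylboron compound.

Follow the chain of three carbons, C4, C7 and C2, from one side of the arrow to the other. On the right, boron stands on C2, the carbon that holds the cyclopropyl ring. The new bond is B8-C2, and B8-C4 breaks. Along the chain the double bond changes place: C4-C7 rises to a double bond and C7-C2 drops to a single bond. C4 ends up as a terminal methylene group with its two hydrogens, and C7 keeps its one hydrogen in the middle of the chain. The product therefore has a vinyl group, made of C7 and C4, on C2. C2 now holds four different groups: boron, the cyclopropyl ring, the vinyl group and its hydrogen. It is a stereocentre, and the product is drawn with one configuration at it. No atom enters or leaves, so reactant and product are isomers, and both ethyl groups on boron come through unchanged. The cyclopropyl ring has three carbons in both structures. In the reactant the ring is a substituent on an alkene carbon; in the product it stands on the carbon that holds boron, right beside C7 of the vinyl group.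

Energies are electronic, at B3LYP-D3(BJ)/def2-SVP in the gas phase, counted from the minimum at the reactant end of the path; how far a bond has come means the share made of its change in Wiberg bond order between the path's two ends. The barrier comes to 14.3 kcal/mol, the reaction energy to +4.4 kcal/mol. The saddle point in numbers: B8-C2 1.74 Å (bond order 0.67) and B8-C4 1.94 Å (bond order 0.50). 60%: so far, on the mean, the two forming and breaking bonds have come at the saddle point; over 155 steps of the class, computed alike, the median is 54%, and the middle eight tenths run from 50% to 59%: this step lies at the upper edge of that span, within a point of its end. These steps split at their median reaction energy, +4.5 kcal/mol: the less uphill half has its saddle points at a median of 53%, the other half at 54%: within a point of each other: in this class the two halves do not part; this step is of the less uphill half. Beside two other classes computed alike, from the most downhill on, each with its median reaction energy and the median of how far the bonds have come at its saddle points: a 1,3-dipolar cycloaddition of a nitrile sulfide to an alkene, 789 steps: -35.1 kcal/mol, 27%; a [2+2] cycloaddition of a ketene with an alkene to a cyclobutanone, 53 steps: -28.4 kcal/mol, 41%; this step's class, 155 steps: +4.5 kcal/mol, 54%. Eight of ten or more of the steps of this step's class keep within 5 points of its median; allow for as much on a next step of the class. At the more reliable ωB97M-V/def2-TZVP the median reaction energy for the 1,3-dipolar cycloaddition of a nitrile sulfide to an alkene would be about -45 kcal/mol in place of -35.1 kcal/mol.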